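Which bonds change in `CC[C:9]#[N+:7][N-:8]c1ccccc1.C[C:2]#[CH:4]>>CC[c:9]1[n:7][n:8](-c2ccccc2)[cH:4][c:2]1C`, and what is its barrier?

As drawn, from left to right, this step is a 1,3-dipolar cycloaddition of a nitrile imine to an alkyne.

Two bonds have to be made, C9-C2 and N8-C4, and none has to be broken outright. The nitrile imine `CC[C:9]#[N+:7][N-:8]c1ccccc1` carries three atoms in a row: C9, which bears an ethyl group and is triple-bonded to N7; N7, with the formal positive charge; and N8, with the formal negative charge and a phenyl group. The alkyne `[CH:4]#[C:2]C` is propyne, whose triple bond runs between C2, which bears a methyl group, and C4, which bears a hydrogen. C9-N7 is a triple bond in the nitrile imine and a double bond in a Kekulé drawing of the product, and C2-C4 is a triple bond in the alkyne and a double bond in that same drawing. The product `CC[c:9]1[n:7][n:8](-c2ccccc2)[cH:4][c:2]1C` is a pyrazole, with a new five-membered ring running C9, N7, N8, C4, C2, and the formal charges are gone.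

Counted from the separated molecules: electronic energies, gas phase, geometries from B3LYP-D3(BJ)/def2-SVP throughout.

This step's barrier is 6.2 kcal/mol at B3LYP-D3(BJ)/def2-SVP and 8.3 kcal/mol at B3LYP-D3(BJ)/def2-TZVP: it moves by +2.1 kcal/mol.

The 112 steps of its class computed alike show +2.5 kcal/mol in the median for that change, eight of ten between +2.0 kcal/mol and +3.6 kcal/mol: this step lies inside that span.

What carries over to a next step computed alike is the barrier at B3LYP-D3(BJ)/def2-SVP plus the class's median, with an allowance of 1.1 kcal/mol, as an estimate of the barrier at B3LYP-D3(BJ)/def2-TZVP: of the steps counted, eight of ten or more bear that out.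

With nothing added this step's barriers at B3LYP-D3(BJ)/def2-SVP and at B3LYP-D3(BJ)/def2-TZVP lie 2.1 kcal/mol apart; adding the median gives 8.7 kcal/mol and leaves 0.4 kcal/mol: within the allowance.

The 112 steps counted do not include this step.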